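Which bonds change in this step, and what margin do I keep on the barrier of a further step of its class?

Take the drawing: `C=C[C:9]#[N+:1][O-:7].O=[N+]([O-])/[CH:8]=[CH:4]/C1CC1>>C=C[C:9]1=[N:1][O:7][C@H:8]([N+](=O)[O-])[C@H:4]1C1CC1`.

As drawn, from left to right, this step is a 1,3-dipolar cycloaddition of a nitrile oxide to an alkene.

Start with what stands at the reacting atoms. In the nitrile oxide `C=C[C:9]#[N+:1][O-:7]`, C9 carries a vinyl group and is triple-bonded to N1, which bears a positive formal charge; O7, bonded to N1, bears a negative one. In the alkene `O=[N+]([O-])/[CH:8]=[CH:4]/C1CC1`, C8 carries a nitro group and one hydrogen, C4 carries a cyclopropyl group and one hydrogen, and these two groups are drawn trans across the double bond C4-C8.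

Two bonds form: C9-C4 and O7-C8. C4-C8 drops to a single bond, and C9-N1, triple in the nitrile oxide, is drawn double in the product. The product `C=C[C:9]1=[N:1][O:7][C@H:8]([N+](=O)[O-])[C@H:4]1C1CC1` has a ring of five atoms, with C4 and C8 as stereocentres; the formal charges on N1 and O7 are gone.

Every structure stays as optimised in the gas phase; a solvent model changes the energy alone; all barriers rest on electronic energies from B3LYP-D3(BJ)/def2-SVP; a barrier is counted from the separated molecules. This step's barrier stands at 11.2 kcal/mol in the gas phase and at 12.0 kcal/mol in a conductor-like polarizable continuum model of toluene: the change of medium shifts the barrier by +0.8 kcal/mol. Among the steps counted for the class, 1,540 in all, the median shift of the barrier is +0.9 kcal/mol; eight of ten lie between +0.5 kcal/mol and +1.5 kcal/mol; this step, itself counted, lies within that span. If a further step of this class is in question, the class's rule gives that step's barrier in the conductor-like model of toluene as the one in the gas phase plus 0.9 kcal/mol; the margin on that is 0.6 kcal/mol (so far does the span reach from its median); the margin speaks of the shift alone and leaves open whether the continuum model is right; the margin of this class is larger than half of its median shift (0.6 kcal/mol against 0.9 kcal/mol): in eight of ten counted steps the barrier shifts the same way, by +0.5 kcal/mol at one end and +1.5 kcal/mol at the other. For the step at hand, 11.2 kcal/mol plus 0.9 kcal/mol gives 12.1 kcal/mol, beside 12.0 kcal/mol computed in the conductor-like model of toluene, so that 0.1 kcal/mol lies between the two, inside the margin; with nothing added the gap would be 0.8 kcal/mol.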